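Let's put the bonds on the board, starting from `C1COC([C:2]#[N+:3][N-:9][CH:4]=[CH2:7])O1>>C1COC([C:2]2=[N:3][N:9]=[CH:4][CH2:7]2)O1`. C2-C7 forms, and it is the one new bond as drawn; nothing is drawn as breaking outright. C2-N3 drops from a triple to a double bond. N9-C4 rises to a double bond. C4-C7 drops to a single bond. N9-N3 is drawn single on both sides. The formal charges on N3 and N9 are gone from the right-hand structure, and the product has a new five-membered ring. As drawn, from left to right, this step is a 1,5-electrocyclisation of an N-vinyl nitrile imine.

So we have one saddle point between these two structures. How high is it? And how does that figure move as we change the kind of energy, or the place we count from?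

We need a convention on the board: energies are given in electronic energy at ωB97M-V/def2-TZVP//B3LYP-D3(BJ)/def2-SVP in the gas phase, unless something else is named, and a barrier is counted from the reactant at its lowest located minimum. On that convention, the saddle point stands at a 13.8 kcal/mol barrier in electronic energy above the reactant at its lowest located minimum at ωB97M-V/def2-TZVP//B3LYP-D3(BJ)/def2-SVP in the gas phase.

Now we walk through the kinds of energy. Zero-point energy is the vibrational energy that a molecule keeps even in its lowest vibrational state. With that term included, we write down a 13.1 kcal/mol barrier in electronic energy with zero-point energy above the reactant at its lowest located minimum at ωB97M-V/def2-TZVP//B3LYP-D3(BJ)/def2-SVP in the gas phase. At the geometry level, going from electronic energy to electronic energy with zero-point energy at B3LYP-D3(BJ)/def2-SVP in the gas phase moves the barrier, counted from the reactant at its lowest located minimum, by 0.7 kcal/mol, which counts as about the same.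

Enthalpy comes next, and the calculation places a 12.4 kcal/mol barrier in enthalpy above the reactant at its lowest located minimum at ωB97M-V/def2-TZVP//B3LYP-D3(BJ)/def2-SVP in the gas phase. Looking at the shift, going from electronic energy to enthalpy at B3LYP-D3(BJ)/def2-SVP in the gas phase lowers the barrier, counted from the reactant at its lowest located minimum, by 1.4 kcal/mol.

For free energy we have a 14.2 kcal/mol barrier in free energy (harmonic, 1 atm) above the reactant at its lowest located minimum at ωB97M-V/def2-TZVP//B3LYP-D3(BJ)/def2-SVP in the gas phase. Here going from electronic energy to free energy (harmonic, 1 atm) at B3LYP-D3(BJ)/def2-SVP in the gas phase moves the barrier, counted from the reactant at its lowest located minimum, by 0.4 kcal/mol, which counts as about the same.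

What about the treatment of the low modes? Switching it gives a 13.9 kcal/mol barrier in free energy (low modes after Grimme, 1 atm) above the reactant at its lowest located minimum at ωB97M-V/def2-TZVP//B3LYP-D3(BJ)/def2-SVP in the gas phase. In the same terms, going from electronic energy to free energy (low modes after Grimme, 1 atm) at B3LYP-D3(BJ)/def2-SVP in the gas phase moves the barrier, counted from the reactant at its lowest located minimum, by 0.1 kcal/mol, which counts as about the same.

Then we change the standard state. The harmonic treatment now has a 14.2 kcal/mol barrier in free energy (harmonic, 1 M) above the reactant at its lowest located minimum at ωB97M-V/def2-TZVP//B3LYP-D3(BJ)/def2-SVP in the gas phase. The Grimme treatment has a 13.9 kcal/mol barrier in free energy (low modes after Grimme, 1 M) above the reactant at its lowest located minimum at ωB97M-V/def2-TZVP//B3LYP-D3(BJ)/def2-SVP in the gas phase.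

From where do we count? One molecule goes in, so there are no two partners to separate. The end of the path is a starting point of its own, and from there we read a 13.8 kcal/mol barrier in electronic energy above the minimum at the reactant end of the path at ωB97M-V/def2-TZVP//B3LYP-D3(BJ)/def2-SVP in the gas phase.

Where does the step lead? The step has a -49.6 kcal/mol reaction energy in electronic energy between the minima at the two ends of the path at ωB97M-V/def2-TZVP//B3LYP-D3(BJ)/def2-SVP in the gas phase. It also has a -38.1 kcal/mol reaction energy in electronic energy between the minima at the two ends of the path at B3LYP-D3(BJ)/def2-SVP in the gas phase.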